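`C[C:10]#[N+:3][C-:2](c1ccco1)[CH:8]=[C:1](C)[CH3:4]>>C/[CH:10]=[N:3]/[C:2](c1ccco1)=[CH:8]\[C:1](C)=[CH2:4]`

`C[C:10]#[N+:3][C-:2](c1ccc(Cl)cc1)[CH:8]=[C:1](C)[CH3:4]>>C/[CH:10]=[N:3]/[C:2](c1ccc(Cl)cc1)=[CH:8]\[C:1](C)=[CH2:4]`

One class holds both reactions shown: taken from left to right as drawn, either one is a [1,6] shift of hydrogen from a methyl group, cis to the dipole on the far carbon of the vinyl group, to the nitrile carbon of a C-vinyl nitrile ylide, giving a 2-azatriene.

One group separates these two drawings: the 2-furyl member has a furan ring, joined through the ring carbon next to its oxygen, and the 4-chlorophenyl member has a benzene ring with chlorine opposite the point of attachment. On the left-hand side of each reaction stands a nitrile ylide. C10 carries a methyl group and is triple-bonded to N3, which has a formal plus charge. N3 is joined to C2, which has a formal minus charge. C2 is joined to C8, and C8 is double-bonded to C1, which carries two methyl groups, one of them containing C4 and H4. On the right-hand side of each reaction stands an azatriene with no formal charges, and C4 is a methylene end.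

The bond changes are identical for both members. H4-C10 forms and H4-C4 is lost. C4-C1 rises to a double bond, C8-C2 rises to a double bond, and C1-C8 drops to a single bond. The carbon-nitrogen triple bond of the left-hand side is a double bond on the right-hand side.

The changed ring sits on C2 on each side: on the carbon with the formal minus charge on the left, and on one end of the new double bond C8-C2 on the right. N3 lies between C2 and C10, and C8 and C1 lie between C2 and C4.

A reaction energy is, for both members, the difference between the reactant and the product, each at its lowest located minimum, left-hand side subtracted from right-hand side; two reaction energies within 1.0 kcal/mol of each other are too close to call; otherwise the more negative one is named as the lower; neither the kind of energy nor the medium changes: each number is an electronic reaction energy in the gas phase; the same structures, those optimised at B3LYP-D3(BJ)/def2-SVP, are used at both levels.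

At B3LYP-D3(BJ)/def2-SVP the 2-furyl member shows a reaction energy of -20.5 kcal/mol, the 4-chlorophenyl member one of -18.6 kcal/mol; the 2-furyl member's reaction energy is the lower of the two, by 1.9 kcal/mol.

The 2-furyl member has a reaction energy of -25.2 kcal/mol at ωB97M-V/def2-TZVP, the 4-chlorophenyl member one of -23.0 kcal/mol, so that the 2-furyl member lies 2.2 kcal/mol lower.

Subtracting the 2-furyl member's reaction energy from the 4-chlorophenyl member's gives the energy of a formal exchange: the 4-chlorophenyl member's reaction forwards, the 2-furyl member's backwards.

On going from B3LYP-D3(BJ)/def2-SVP to ωB97M-V/def2-TZVP the reaction energy of the 2-furyl member shifts by -4.7 kcal/mol, the one of the 4-chlorophenyl member by -4.4 kcal/mol; that takes the difference from +1.9 kcal/mol to +2.2 kcal/mol: a change of 0.3 kcal/mol.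

For 123 counted pairs from 113 reactions of the class, a pair's difference changes by a median of 0.7 kcal/mol, against 3.7 kcal/mol for a reaction energy alone, both as sizes; in eight pairs out of ten the change is 1.2 kcal/mol or less; ranking is possible at B3LYP-D3(BJ)/def2-SVP for 88 pairs: at ωB97M-V/def2-TZVP the ranking comes out the same in 69, opposite in none, too close to call in 19; this pair was itself counted for the class.

On a further pair from this class, the difference at B3LYP-D3(BJ)/def2-SVP serves as the estimate at ωB97M-V/def2-TZVP, to within 1.2 kcal/mol eight times out of ten; the lower member stays the lower in 69 of 88 pairs that can be ranked; a difference changes by 0.7 kcal/mol in the median, a reaction energy on its own shifts by 3.7 kcal/mol: at least twice as much; whether either level is right in itself, these counts do not say.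

For this pair the rule is off by 0.3 kcal/mol, a miss within the 1.2 kcal/mol that covers eight pairs in ten; and the 2-furyl member keeps the lower reaction energy from B3LYP-D3(BJ)/def2-SVP to ωB97M-V/def2-TZVP.

How often such an estimate holds was counted on some computed cases of the class; for further cases it may hold less often.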